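Look at the reacting atoms on each side of this step, and at the groups that sit on them: `C[C:5](=[S:3])[O:9][c:4]1cccc(-c2ccc([N+](=O)[O-])cc2)c1>>C[C:5]([S:3][c:4]1cccc(-c2ccc([N+](=O)[O-])cc2)c1)=[O:9]`. The step drawn here, read from left to right, is a 1,3 shift of an aryl group from oxygen to sulfur in O-aryl thiono compounds.

What sits on C5 in the left-hand molecule? It carries a methyl group, a double bond to S3 and a single bond to O9. This molecule is a thiono ester, and S3 has C5 as its sole partner. O9 is also bonded to C4, a carbon of a benzene ring. What does C4 have as neighbours? Both of its ring neighbours are carbons bearing hydrogen. The ring carries a second benzene ring, meta to C4, and that second ring has a nitro group para to the bond that joins the two rings.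

Now you can turn to the right-hand molecule, a thioester. Here C5 carries its methyl group, a double bond to O9 and a single bond to S3, and O9 has C5 as its sole partner. S3 is also bonded to C4.

Which bonds are new, and which are gone? One bond forms: C4-S3 is new on the product side. One bond breaks: C4-O9 is lost. And what happens at C5? As drawn, O9-C5 rises to a double bond, and C5-S3 drops to a single bond.

Electronic energies in the gas phase are used throughout; both levels are run on one set of geometries, from B3LYP-D3(BJ)/def2-SVP; a reaction energy is the difference between the reactant and the product, each at its lowest located minimum. From B3LYP-D3(BJ)/def2-SVP to B3LYP-D3(BJ)/def2-TZVP this step's reaction energy goes from -11.4 kcal/mol to -13.8 kcal/mol: a shift of -2.4 kcal/mol. For this class (253 counted steps), the same change of level shifts the reaction energy by -2.4 kcal/mol in the median, by -2.9 kcal/mol to -2.2 kcal/mol in eight of ten; this step, one of those counted, lies inside that span. As to a further step of the class, its reaction energy at B3LYP-D3(BJ)/def2-SVP less 2.4 kcal/mol stands for the one at B3LYP-D3(BJ)/def2-TZVP, with a margin of 0.5 kcal/mol, that span's farthest reach from its median; it is the shift's spread that the margin measures: how near either level comes to the true value is another matter. Worked on this step, -11.4 kcal/mol less 2.4 kcal/mol makes -13.8 kcal/mol: the value at B3LYP-D3(BJ)/def2-TZVP, to the tenth; without the median shift the two values lie 2.4 kcal/mol apart.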